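Groups at the reacting atoms as drawn, in `CC[C:8](CC)([CH2:7]C(C)=O)[S@:5](C)=[O:6]>>CC[C:8](CC)=[CH:7]C(C)=O.C[S:5][OH:6]`: C8 carries two ethyl groups, the sulfur S5 and the methylene carbon C7, and C7 carries an acetyl group beside its two hydrogens, one of them H7. S5 bears a methyl group and the oxygen O6, and the drawing marks it as a stereocentre. The step drawn here, read from left to right, is a sulfoxide syn elimination.

Left side: one molecule, `CC[C:8](CC)([CH2:7]C(C)=O)[S@:5](C)=[O:6]`, a ketone whose sulfoxide sulfur sits on C8, two bonds along from the carbonyl carbon. Right side: two molecules. `CC[C:8](=[CH:7]C(C)=O)CC` is an unsaturated ketone, with the carbon-carbon double bond between C7 and C8 directly attached to the carbonyl carbon. `C[S:5][OH:6]` is methanesulfenic acid: a methyl group on S5, S5 singly bonded to O6, and O6 carrying the former H7.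

New on the product side: H7-O6 forms. Gone from it: H7-C7 breaks and C8-S5 breaks. H7 passes from C7 to O6, and C7-C8 rises to a double bond. The sulfur-oxygen bond is drawn double on the left and single on the right. C7 ends up with one hydrogen, and S5, now with two neighbours, carries no stereo mark.

A reaction energy is the difference between the separate, relaxed molecules of the two sides; the energies are electronic, in the gas phase; both levels are run on one set of geometries, from B3LYP-D3(BJ)/def2-SVP. This step's reaction energy reads -3.5 kcal/mol at B3LYP/def2-SVP and 8.7 kcal/mol at B3LYP-D3(BJ)/def2-SVP, a shift of +12.2 kcal/mol; the reaction energy's sign turns between the two levels. In this class, with 87 steps counted, the median shift is +7.5 kcal/mol, with eight of ten between +6.2 kcal/mol and +11.4 kcal/mol; this step is among those counted and lies over that span. With a further step of this class in hand, its reaction energy at B3LYP/def2-SVP plus 7.5 kcal/mol stands for the one at B3LYP-D3(BJ)/def2-SVP, give or take 3.9 kcal/mol, that span's farthest reach from its median; that margin is on the change of level alone. On this step: -3.5 kcal/mol plus 7.5 kcal/mol gives 4.0 kcal/mol, where B3LYP-D3(BJ)/def2-SVP gives 8.7 kcal/mol, a gap of 4.7 kcal/mol, outside the margin.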